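The first reactant, `O=[C:9]1O[CH:2]1O`, is a three-membered ring made of C9, C2 and an oxygen atom. C9 carries a carbonyl oxygen, and C2 carries a hydroxy group and a hydrogen. The second reactant, `N=[C:6]=[CH2:4]`, is a short cumulated chain: C4 is a terminal methylene carbon, and C6 is double-bonded both to C4 and to a nitrogen that bears one hydrogen. The product `[H]/N=[C:6]1\[CH2:4][C:9](=O)O[CH:2]1O` is a five-membered ring. To get there, C2-C6 forms, C4-C9 forms, and C2-C9 breaks. The two carbons of the chain are thus set between the two ring carbons, and the nitrogen stays outside the new ring as an imine.

What would one make of this from the drawings alone? The forecaster reasoned that C4 is the nucleophilic carbon of the chain and that C6 is its electrophilic one. It reasoned that C9 is the electrophilic site of the small ring. The forecaster concluded that C4-C9 should be the more advanced of the two new bonds at the saddle point, and that C2-C6 should be the longer contact there. For the barrier, the forecaster argued that release of ring tension and the matched polarity would help, while the forced cleavage of a carbon-carbon single bond would cost energy.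

Bond orders (Wiberg, IAO basis) and IAO charges are ours, at B3LYP-D3(BJ)/def2-SVP on the geometries of the RGD1 data set. The saddle point and the energies are that set's own: electronic energies at B3LYP-D3/TZVP in the gas phase, each side as the set optimised it, each molecule on its own. The set assigned the saddle point to this reaction with a trained classifier, and it reports no path followed from it at a DFT level.

At the saddle point the four reacting atoms form a ring of four. The optimised structure has 2.52 Å for C2-C6 and 1.57 Å for C4-C9 and 1.71 Å for C2-C9 at the transition state. On how much each new bond has changed: C4-C9 has made 87% of its change in bond order, and C2-C6 has made 15% of its change in bond order. For the bond of the small ring, C2-C9 has made 39% of its change in bond order. The link inside the chain shows a C4-C6 bond order of 1.12. As to where the saddle point sits overall, this is a central transition state.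

Concerning the two new bonds, the blind forecast that C4-C9 would be further along than C2-C6 at the transition state holds: at the transition state, C4-C9 is further along than C2-C6. For the long contact, the blind forecast of 2.45 Å for C2-C6 at the transition state was 0.07 Å too short, which counts as a hit. The forecast of 1.85 Å for C4-C9 was 0.28 Å too long.

How high is the hill? The calculation finds a barrier above the separate reactants that comes to 43.1 kcal/mol. On that number, the blind forecast of 42.0 kcal/mol for the barrier was 1.1 kcal/mol too low, which counts as a hit. Comparing the two sides gives a reaction energy of -59.6 kcal/mol. The way back faces a reverse barrier above the product that comes to 102.7 kcal/mol.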